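The bonds to be made stand in this drawing of the chloro member: `Cl[C:6]#[N+:5][O-:8].COC(=O)[C:9](C(F)F)=[O:3]>>COC(=O)[C@@:9]1(C(F)F)[O:8][N:5]=[C:6](Cl)[O:3]1`. C6-O3 forms and O8-C9 forms. The drawing marks no bond that goes away entirely. O3-C9 drops to a single bond, and C6-N5, drawn triple on the left, is drawn double on the right. Both new bonds join a carbon to an oxygen, but they come from opposite directions: C6 belongs to one molecule and O3 to the other, while O8 belongs to the first molecule and C9 to the second.

As a practical matter, one reactant is a chain of three atoms, C6, N5 and O8, with a plus charge drawn on N5 and a minus charge on O8. The other reactant, `COC(=O)[C:9](=[O:3])C(F)F`, brings its carbonyl, C9 and O3. Those five atoms close a ring: C6, N5, O8, C9 and O3. In that ring C9 sits between O8 and O3, and C6 sits between N5 and O3. The charges drawn on the left have gone on the right. The ring is the same in all four members, and so is the carbonyl partner: C9 carries the ester group and the difluoromethyl group every time.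

What changes from member to member is one group, and it sits directly on C6, a carbon of the new ring. The four partners are `Cl[C:6]#[N+:5][O-:8]` with a chlorine atom there, `FC(F)(F)[C:6]#[N+:5][O-:8]` with a trifluoromethyl group, `C=C[C:6]#[N+:5][O-:8]` with a vinyl group and `C[C:6]#[N+:5][O-:8]` with a methyl group. The group stays on C6 through the whole change, as the product of the trifluoromethyl member, `COC(=O)[C@@]1(C(F)F)ON=C(C(F)(F)F)O1`, and that of the vinyl member, `C=CC1=NO[C@@](C(=O)OC)(C(F)F)O1`, both show.

As drawn, the partners fall into two lots. The chloro member puts a halogen on C6, and the other three put a carbon there. Among those three, the trifluoromethyl group and the methyl group each attach a carbon with three identical atoms on it, fluorines in one and hydrogens in the other. The vinyl group attaches a carbon with a double bond to the next carbon.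

Three questions are open. How high is the barrier for each partner? Does the energy released on closing the ring vary along with it? And at the transition state, how far has each new bond come, and what charges do the atoms of C6-O3 carry?

For the energies, the level is ωB97M-V/def2-TZVP//B3LYP-D3(BJ)/def2-SVP in the gas phase, the energies are given in electronic energy and a barrier is counted from the separated molecules, unless something else is named. Now the climb for each of the four partners. In rising order of the barrier in electronic energy above the separated molecules at ωB97M-V/def2-TZVP//B3LYP-D3(BJ)/def2-SVP in the gas phase: the methyl member, 2.4 kcal/mol, and the chloro member, 2.6 kcal/mol, and the vinyl member, 3.1 kcal/mol, about the same; the trifluoromethyl member, 8.8 kcal/mol. Those values span a range of 6.4 kcal/mol between the lowest and the highest value of the barrier in electronic energy above the separated molecules at ωB97M-V/def2-TZVP//B3LYP-D3(BJ)/def2-SVP in the gas phase in the series. Beside it, the calculation sets a range of 6.2 kcal/mol between the lowest and the highest value of the barrier in electronic energy above the separated molecules at B3LYP-D3(BJ)/def2-SVP in the gas phase in the series.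

Next comes the energy of the whole change. What does closing the ring give back in each member? In rising order of the reaction energy in electronic energy between the separate, relaxed molecules of the two sides at ωB97M-V/def2-TZVP//B3LYP-D3(BJ)/def2-SVP in the gas phase: the chloro member, -51.0 kcal/mol; the methyl member, -45.7 kcal/mol, and the vinyl member, -45.4 kcal/mol, and the trifluoromethyl member, -45.1 kcal/mol, about the same.

That leaves the transition state itself. For the bonds and charges at that point, the bond orders are of Wiberg's kind, in the IAO basis and the charges are IAO charges, at B3LYP-D3(BJ)/def2-SVP. Where on the path does the saddle point stand? The transition state is early in all four members.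

Which new bond is the shorter there, and how does it differ between partners? In rising order of the length of O8-C9 at the transition state: the methyl member, 2.08 Å, and the vinyl member, 2.09 Å, about the same; the chloro member, 2.14 Å; the trifluoromethyl member, 2.19 Å. For the other new bond, the calculation has a C6-O3 distance of 2.00 Å at the transition state of the chloro member and a C6-O3 distance of 1.93 Å at the transition state of the trifluoromethyl member. Its remaining values are a C6-O3 distance of 1.97 Å at the transition state of the vinyl member and a C6-O3 distance of 1.97 Å at the transition state of the methyl member.

A length is one thing, but how far has each bond actually come? At the transition state of the chloro member, O8-C9 and C6-O3 are about equally far along. C6-O3 and O8-C9 are about equally far along at the transition state of the trifluoromethyl member, and O8-C9 and C6-O3 are about equally far along at the transition state of the vinyl member.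

Then the charges, at the atoms where the varied group is closest to the action. What does C6 carry in each member? In rising order of the charge on C6 at the transition state: the chloro member, 0.08 e; the trifluoromethyl member, 0.11 e; the vinyl member, 0.20 e, and the methyl member, 0.21 e, about the same. And O3, the carbonyl oxygen that meets it? In rising order of the charge on O3 at the transition state: the methyl member, -0.40 e, and the vinyl member, -0.39 e, and the chloro member, -0.38 e, about the same; the trifluoromethyl member, -0.35 e.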